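Let us begin at the reactant end of the path, before any bond has started to change. You have two molecules in front of you, and this is the step as drawn: `C[c:1]1[n:9][n:10][cH:7][n:6][n:4]1.COC(=O)[C:2](OC(C)=O)=[CH2:11]>>COC(=O)[C@:2]1(OC(C)=O)[C@@:1]2(C)[N:9]=[N:10][C@H:7]([N:6]=[N:4]2)[CH2:11]1`. As drawn, from left to right, this step is a Diels-Alder reaction of an azine with an alkene.

What is the azine? It is a six-membered ring of four nitrogens and two carbons. Those two carbons are C1 and C7, and the alkene attaches to them. C1 and C7 are linked by two routes: one runs through N9 and N10, the other through N4 and N6. What does each of these carbons carry? C1 bears a methyl group, C7 bears a hydrogen, and the four ring nitrogens bear nothing at all. So the two carbons differ by that one methyl group.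

And the alkene? Its double bond is C2-C11. C11 is a methylene end with two hydrogens. C2 has no hydrogen and bears two groups: a methyl ester group, joined through its carbonyl carbon, and an acetoxy group, joined through its oxygen.

Which bonds must form? Two of them: C1-C2 and C7-C11. You can read the pairing off the product: the alkene carbon with the two groups joins the ring carbon with the methyl group, and the methylene end joins the ring carbon with the hydrogen. Does a bond break as drawn? None does; the remaining changes are changes of bond order. C2-C11 drops to a single bond. N4-N6 rises to a double bond, and N9-N10 rises to a double bond. C1-N4, C1-N9, N6-C7 and N10-C7 each drop to a single bond.

What stands at the product end? A bicyclic molecule, with C1 and C7 as bridgeheads joined by three bridges: N9 and N10, N4 and N6, C2 and C11. C1 carries its methyl group, N4, N9 and C2. C7 carries its hydrogen, N6, N10 and C11. C2 keeps the ester and acetoxy groups, and C11 keeps its two hydrogens.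

Energies are electronic, at B3LYP-D3(BJ)/def2-SVP in the gas phase, counted from the complex of the two partners; how far a bond has come means the share made of its change in Wiberg bond order between the path's two ends. This step's barrier is 20.0 kcal/mol and its reaction energy -10.3 kcal/mol. At the saddle point C1-C2 measures 2.32 Å (bond order 0.28) and C7-C11 measures 1.99 Å (bond order 0.46). The 422 steps of its class, computed alike, have a median of 42% for how far the two forming bonds have come at the saddle point, and eight of ten lie between 39% and 45%; here it is 39% on the mean: this step lies at the lower edge of that span, within a point of its end. Up to a reaction energy of -5.7 kcal/mol, their median, these steps make up the more downhill half, with saddle points at a median of 41%; the other half at 44%: in this class the bonds have come less far at the saddle points of the more downhill steps; this step is of the more downhill half. Its class beside two others computed alike, in the order of their median reaction energies; each gives that median and the median of how far the bonds have come at the saddle points: a 1,3-dipolar cycloaddition of an azomethine ylide to an alkyne, 131 steps: -67.7 kcal/mol, 20%; a 1,3-dipolar cycloaddition of a nitrile oxide to an imine, 49 steps: -33.2 kcal/mol, 24%; this step's class, 422 steps: -5.7 kcal/mol, 42%. Within 3 points of the median of this step's class: there lie eight of ten or more of its steps, and so much a next step of the class has to allow for; less far the more downhill that next step is. For steps of this kind the more reliable ωB97M-V/def2-TZVP puts the reaction energy about 6 kcal/mol lower than B3LYP-D3(BJ)/def2-SVP does, which would make it about -16 kcal/mol for this step. At ωB97M-V/def2-TZVP the median reaction energy for this step's class would be about -12 kcal/mol in place of -5.7 kcal/mol.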